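I look at `C[CH:6]1C[C:7]1(C)C` and `[OH2:8]` and ask what a reader of the bare structures would think. The forecaster thought at once of water adding across a ring bond with nothing to help it. The forecaster reasoned that water should be a poor proton donor and a weak nucleophile. It reasoned that a carbon-carbon single bond would take up a proton only reluctantly. A costly climb was therefore expected.

I note what the drawing fixes. The ring in the reactant has three carbons. C6-C7 breaks and O8-H8 breaks. C7-H8 forms and C6-O8 forms. The product is `C[CH:6](C[CH:7](C)C)[OH:8]`. C7 carries two methyl groups, C6 carries one.

The forecaster argued that the placement of the new groups should be the unfavourable one. It reasoned that positive charge would have to develop on the secondary carbon, since the proton goes to the quaternary one. The forecaster judged that the two methyl groups should make the approach to that carbon harder as well. It expected both points to add to the cost. The forecaster assumed that the energy released by opening the ring would hardly be felt at the transition state. It guessed its barrier inside the range it thought usual for additions of water without a catalyst.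

On geometry, the forecaster reasoned that the two ring carbons should stand well apart, since water would have to bridge them. It expected the hydrogen to be fairly close to its new carbon, since it pictured something like a protonated ring paired with hydroxide. The forecaster judged that a stretched ring bond, a hydrogen more than midpoint in its transfer and a still long carbon-oxygen contact should balance out to a central transition state.

Now I go to the calculation.

The RGD1 data set gives the saddle point and the energies: electronic energies at B3LYP-D3/TZVP in the gas phase, each side as the set optimised it, each molecule on its own. Ours, on the set's geometries, are the bond orders (Wiberg, IAO basis) and the IAO charges, at B3LYP-D3(BJ)/def2-SVP. The set assigned the saddle point to this reaction with a trained classifier, and it reports no path followed from it at a DFT level.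

I take the four-membered ring of reacting atoms bond by bond. For the ring bond the optimised saddle point has a C6-C7 distance of 2.11 Å at the transition state. On that length: the forecast of 2.20 Å for C6-C7 was 0.09 Å too long, which counts as a hit. Next I look at the hydrogen, and the geometry shows a C7-H8 distance of 1.19 Å. The forecast of 1.25 Å for C7-H8 was 0.06 Å too long, which counts as a hit. The other two contacts come as an O8-H8 distance of 1.48 Å and a C6-O8 distance of 2.45 Å.

I turn to the bond orders. C6-C7 stands at 73% of its change in bond order, and C7-H8 stands at 69% of its change in bond order. O8-H8 stands at 75% of its change in bond order, and C6-O8 stands at 33% of its change in bond order. The four forming and breaking bonds have made 63% of their change in bond order on average. As to where the saddle point lies, the blind forecast that the transition state would be central does not hold: the saddle point is late.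

The energies remain. The step has a reaction energy of -21.9 kcal/mol. For the way back there is a reverse barrier above the product that comes to 88.8 kcal/mol. In the forward direction the calculation gives a barrier of 67.0 kcal/mol above the separate reactants. Against this number, the blind forecast of 66.0 kcal/mol for the barrier was 1.0 kcal/mol too low, which counts as a hit.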